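Student: When somebody quotes "the barrier" for this allyl shift from sulfur to carbon, which number do they mean?

Tutor: Start with the drawing, `C1COC([C:6]([S:3][CH2:8][CH:9]=[CH2:1])=[CH2:4])O1>>C1COC([C:6](=[S:3])[CH2:4][CH2:1][CH:9]=[CH2:8])O1`. S3 carries two groups. One is the allyl chain made of C8, C9 and C1. The other is C6, which is doubly bonded to the methylene C4 and also bears a dioxolane ring of five atoms. To reach the product, C4-C1 forms and S3-C8 breaks. C6-S3 rises to a double bond, C8-C9 rises to a double bond, C4-C6 drops to a single bond and C9-C1 drops to a single bond. The reacting atoms form a ring of six atoms at the transition state, in a chair shape.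

What would one say with no computer at hand? The forecaster reasoned that the long, weak sulfur-carbon bond should be cheap to break. It reasoned that long bonds would ease the demands of the cyclic arrangement. The forecaster thought that the dioxolane group would matter little for the height of the climb. For the energy balance, the forecaster argued that a weak sulfur-carbon single bond would be traded for a strong carbon-carbon single bond. It reasoned that a good carbon-carbon pi bond would be given up for a poor carbon-sulfur pi bond, so that the release of energy should stay mild.

Now a convention is needed: energies are given in electronic energy at ωB97M-V/def2-TZVP//B3LYP-D3(BJ)/def2-SVP in the gas phase, unless something else is named, and a barrier is counted from the reactant at its lowest located minimum. For this saddle point the calculation finds a barrier of 24.7 kcal/mol in electronic energy above the reactant at its lowest located minimum at ωB97M-V/def2-TZVP//B3LYP-D3(BJ)/def2-SVP in the gas phase. On the height, the blind forecast of 25.0 kcal/mol for the barrier in electronic energy above the reactant at its lowest located minimum at ωB97M-V/def2-TZVP//B3LYP-D3(BJ)/def2-SVP in the gas phase lies 0.3 kcal/mol over the calculated value and counts as a hit. The balance between the two sides comes out as a -1.6 kcal/mol reaction energy in electronic energy between the separate, relaxed molecules of the two sides at ωB97M-V/def2-TZVP//B3LYP-D3(BJ)/def2-SVP in the gas phase. The blind forecast of -8.0 kcal/mol for the reaction energy in electronic energy between the separate, relaxed molecules of the two sides at ωB97M-V/def2-TZVP//B3LYP-D3(BJ)/def2-SVP in the gas phase lies 6.4 kcal/mol under the calculated value.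

Next, the starting point of the count. Counting from the other starting point yields a barrier of 24.7 kcal/mol in electronic energy above the minimum at the reactant end of the path at ωB97M-V/def2-TZVP//B3LYP-D3(BJ)/def2-SVP in the gas phase.

Finally, the level of theory, with the geometries kept as they are: on the geometries optimised at B3LYP-D3(BJ)/def2-SVP, the saddle point's and those of the minima on both sides, the barrier in electronic energy above the reactant at its lowest located minimum in the gas phase comes to 18.0 kcal/mol at B3LYP-D3(BJ)/def2-SVP, 19.7 kcal/mol at B3LYP-D3(BJ)/def2-TZVP, 20.5 kcal/mol at PBE0-D3(BJ)/def2-TZVP, 25.3 kcal/mol at ωB97X-D/def2-TZVP and 24.7 kcal/mol at ωB97M-V/def2-TZVP. As shifts against the geometry's own level, set against B3LYP-D3(BJ)/def2-SVP, B3LYP-D3(BJ)/def2-TZVP//B3LYP-D3(BJ)/def2-SVP raises the barrier, counted from the reactant at its lowest located minimum, by 1.7 kcal/mol, both in electronic energy in the gas phase. Likewise, set against B3LYP-D3(BJ)/def2-SVP, PBE0-D3(BJ)/def2-TZVP//B3LYP-D3(BJ)/def2-SVP raises the barrier, counted from the reactant at its lowest located minimum, by 2.5 kcal/mol, both in electronic energy in the gas phase. And for the remaining shift, set against B3LYP-D3(BJ)/def2-SVP, ωB97X-D/def2-TZVP//B3LYP-D3(BJ)/def2-SVP raises the barrier, counted from the reactant at its lowest located minimum, by 7.3 kcal/mol, both in electronic energy in the gas phase.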